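`COC(=O)[CH:6]=[N+:5]=[N-:2].C[C:9](C1CC1)=[S:7]`

How far along its path does the saddle point lie when a diazo ester meets a thioketone, and does this step go with its class?

C6-S7 and N2-C9 are the two bonds that have to be made in `COC(=O)[CH:6]=[N+:5]=[N-:2].C[C:9](C1CC1)=[S:7]>>COC(=O)[C@H:6]1[N:5]=[N:2][C@@:9](C)(C2CC2)[S:7]1`. C6-N5 drops to a single bond, and S7-C9 drops to a single bond in the same step. N5-N2 is drawn as a double bond on both sides of the arrow.

The step drawn here, read from left to right, is a 1,3-dipolar cycloaddition of a diazo compound to a thiocarbonyl group.

Now take the two molecules one at a time. The diazo compound is `COC(=O)[CH:6]=[N+:5]=[N-:2]`. Its chain of three reacting atoms runs C6, N5, N2, with a formal plus charge on N5 and a formal minus charge on N2. C6 carries one hydrogen and a methyl ester group, whose carbonyl carbon is bonded directly to C6. The thiocarbonyl partner is `C[C:9](=[S:7])C1CC1`, a thioketone. Its reacting atoms are S7 and C9, joined by a double bond. C9 carries a methyl group and a cyclopropyl group, a ring of three carbons attached through one of its carbons.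

Now follow the atoms into the product. The ends of the chain are C6 and N2. C6 bonds to S7, N2 bonds to C9, and the two partners close into one ring. At the saddle point the reacting atoms form a ring of five atoms.

The product is `COC(=O)[C@H:6]1[N:5]=[N:2][C@@:9](C)(C2CC2)[S:7]1`, and its ring holds one sulfur, two nitrogens and two carbons. Reading round it from S7, the atoms run C6, N5, N2, C9 and back to S7. The formal charges are gone, and N5 and N2 are neutral. Every atom of both partners stands in the product. C6 now has four neighbours: its hydrogen, the ester carbon, N5 and S7. C9 has four as well: the methyl carbon, the cyclopropyl carbon, N2 and S7. Both are drawn as stereocentres. The ester group and the cyclopropyl group stand on different ring carbons, with S7 between those carbons on one side and N5 and N2 on the other.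

Energies are electronic, at B3LYP-D3(BJ)/def2-SVP in the gas phase, counted from the complex of the two partners; how far a bond has come means the share made of its change in Wiberg bond order between the path's two ends. This step's barrier is 14.8 kcal/mol and its reaction energy -11.7 kcal/mol. The saddle point has C6-S7 at 2.42 Å (bond order 0.36) and N2-C9 at 2.13 Å (bond order 0.37). On the mean the two forming bonds have come 37% of their way at the saddle point; the 56 steps of its class computed alike show a median of 32%, eight of ten between 27% and 37%: this step lies at the upper edge of that span, within a point of its end. Of these steps the half with a reaction energy of -22.0 kcal/mol or under has its saddle points at a median of 28%, the other half at 36%: in this class the bonds have come less far at the saddle points of the more downhill steps; this step is of the less downhill half. Beside two other classes computed alike, from the most downhill on, each with its median reaction energy and the median of how far the bonds have come at its saddle points: a 1,3-dipolar cycloaddition of a sulfine (a thiocarbonyl oxide) to an alkyne, 656 steps: -56.8 kcal/mol, 30%; this step's class, 56 steps: -22.0 kcal/mol, 32%; a loss of carbon monoxide from a pyrrole-2,3-dione to an imidoylketene, 193 steps: +37.8 kcal/mol, 74%. In this step's class the bonds have come within 5 points of the class's median in eight of ten or more of the steps: so much to allow for on a next step of the class; less far the more downhill that next step is. With the geometries unchanged, a better level, ωB97M-V/def2-TZVP, gives this step a reaction energy of -19.0 kcal/mol. At ωB97M-V/def2-TZVP the median reaction energy for this step's class would be about -30 kcal/mol in place of -22.0 kcal/mol. At ωB97M-V/def2-TZVP the median reaction energy for the 1,3-dipolar cycloaddition of a sulfine to an alkyne would be about -49 kcal/mol in place of -56.8 kcal/mol. At ωB97M-V/def2-TZVP the median reaction energy for the loss of carbon monoxide from a pyrrole-2,3-dione to an imidoylketene would be about +29 kcal/mol in place of +37.8 kcal/mol.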